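Two bonds are at stake in `C1CCCCCc2c1sc1c2[c:8]([Cl:3])nc(-c2ccncc2)n1.c1cc(cc[c:9]1[O-:2])F>>[Cl-:3].c1cc(cc[c:9]1[O:2][c:8]1nc(nc2c1c1c(CCCCCC1)s2)-c1ccncc1)F`: C8-O2 forms and Cl3-C8 breaks. The drawing shows an attack by an anion at a halogen-bearing aromatic carbon. The substrate carries three fused rings: one six-membered with two nitrogens, one five-membered with a sulfur, and one eight-membered of carbons alone, six of them methylene groups. A pyridine ring is attached to the carbon between the two nitrogens. C8 belongs to the ring with the two nitrogens; its neighbours there are one of these nitrogens and a carbon shared with the sulfur ring, and it bears Cl3. On the other side, O2 is the formally anionic oxygen of the 4-fluorophenoxide, bonded to C9, with fluorine on the ring carbon opposite C9. In the product C8 bears O2, and Cl3 stands apart as chloride.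

Three questions arise from these structures. How far apart are O2 and C8 at the saddle, and how much of Cl3-C8 remains there? Which partner gives electrons to which? How high is the barrier to this attack?

On the reactant side the calculation finds Cl3-C8 measuring 1.73 Å at the reactant end, and the two reacting bonds appear as C8-O2 at 1.98 Å and Cl3-C8 at 1.77 Å at the saddle point. The product side carries a C8-O2 distance of 1.35 Å at the end of the path. To put a number on the bonding in the saddle-point picture, GFN2-xTB yielded both the charges and the Wiberg bond orders. The two reacting bonds have a C8-O2 bond order of 0.34 in the transition structure and a Cl3-C8 bond order of 0.91. O2 also has its bond to the ring, C9-O2, drawn single on both sides of the reaction. Alongside the two reacting bonds stands a C9-O2 bond order of 1.27.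

Which partner gives up electrons in this picture? Here the 4-fluorophenoxide has given up charge at the transition state, and the substrate has taken up charge at the saddle point.

That leaves the height of the barrier and the energy balance of the step. The neural network potential OrbMol v2 supplied energies and geometries. Turning to the energies, gas-phase electronic energy is meant, counted from the partners' complex, unless said otherwise. The attack has a 5.5 kcal/mol barrier. The step as a whole comes to a -30.5 kcal/mol reaction energy between the minima at either end, where the products stay together as one complex. The path began from one initial conformer. The potential was fitted to ωB97M-V/def2-TZVPD. To match DFT on similar steps, the energy of the saddle point was lowered by three tenths of a kcal/mol.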